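What bonds does the step `CC[C:4]#[N+:3][CH2-:5].C[C:6]#[C:2]c1c(F)c(F)c(F)c(F)c1F>>CC[C:4]1=[N:3][CH2:5][C:2](c2c(F)c(F)c(F)c(F)c2F)=[C:6]1C` make and break, and how does its barrier stand between two kinds of calculation on one set of geometries, among the steps of its class, and for a next step of that class?

The step drawn here, read from left to right, is a 1,3-dipolar cycloaddition of a nitrile ylide to an alkyne.

Two bonds have to be made, C4-C6 and C5-C2, and the drawing shows none that has to be broken outright. One molecule, `CC[C:4]#[N+:3][CH2-:5]`, is the nitrile ylide, a chain of C4, N3 and C5. C4 carries an ethyl group and is joined by a triple bond to N3, which bears the formal positive charge. N3 is bonded to C5, a methylene end with the formal negative charge. The other molecule, `C[C:6]#[C:2]c1c(F)c(F)c(F)c(F)c1F`, is an alkyne with its triple bond between C6 and C2. C6 carries a methyl group, and C2 carries a pentafluorophenyl ring with fluorine on all five free ring positions. The product, `CC[C:4]1=[N:3][CH2:5][C:2](c2c(F)c(F)c(F)c(F)c2F)=[C:6]1C`, holds a new five-membered ring of C4, N3, C5, C2 and C6 with the ethyl group on C4, the methyl group on C6 and the pentafluorophenyl ring on C2. In this ring C6-C2 is a double bond, the carbon-nitrogen triple bond of the ylide has become a double bond, C5 is a methylene group between N3 and C2, and the formal charges are gone.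

Barriers from the complex of the two partners, in electronic energy, in the gas phase, on geometries optimised at B3LYP-D3(BJ)/def2-SVP. This step's barrier reads 9.2 kcal/mol at B3LYP-D3(BJ)/def2-SVP and 9.6 kcal/mol at B3LYP-D3(BJ)/def2-TZVP, a move by +0.4 kcal/mol. The class's own record, 42 steps computed alike: a median move of +0.4 kcal/mol, eight of ten from -0.2 kcal/mol to +0.6 kcal/mol: this step lies inside that span. A small median move, +0.4 kcal/mol: the allowance is what to mind; what carries over to a next step computed alike is the barrier at B3LYP-D3(BJ)/def2-SVP plus the class's median, with an allowance of 0.6 kcal/mol, as an estimate of the barrier at B3LYP-D3(BJ)/def2-TZVP: eight of ten or more of the counted steps lay inside. Left as it stands, this step's 9.2 kcal/mol at B3LYP-D3(BJ)/def2-SVP lies 0.4 kcal/mol from its barrier at B3LYP-D3(BJ)/def2-TZVP; the class's median added gives a sum of 9.6 kcal/mol, 0.0 kcal/mol away: within the allowance. This step is not among the 42 steps counted.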